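How does `OCc1ccc(Br)cc1` add to `[O-][O+]=C(CCl)CCl`, bond by bond?

Good question, and we can take it slowly, starting at the reactant end of the path, where every bond is still as drawn. Look at the carbonyl oxide, `ClC[C:3](CCl)=[O+:7][O-:1]`. Its central carbon, C3, carries two chloromethyl groups and a double bond to O7. O7 bears a formal positive charge and is bonded to O1, which bears a formal negative charge. Now the alcohol, `Brc1ccc(C[OH:5])cc1`. Here O5 holds H5 and a methylene group, and the methylene carries a benzene ring with a bromine para to it.

Written out as a whole, the change is `ClC[C:3](CCl)=[O+:7][O-:1].Brc1ccc(C[OH:5])cc1>>ClC[C:3](CCl)([O:7][OH:1])[O:5]Cc1ccc(Br)cc1`. The step drawn here, read from left to right, is an addition of the O-H bond of a single water or alcohol molecule across a carbonyl oxide, computed in the gas phase.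

Compare the two sides atom by atom. On the right, C3 holds O5 as well as O7, and H5 has moved from O5 to O1. That gives two bonds that form, C3-O5 and O1-H5, and one that breaks, O5-H5. C3-O7 drops to a single bond. The formal charges on O7 and O1 are gone in `[OH:1][O:7][C:3](CCl)(CCl)[O:5]Cc1ccc(Br)cc1`, and C3 now carries four single bonds: two to the chloromethyl carbons, one to O5 and one to O7.

We need two conventions to walk along the path. Here the level is B3LYP-D3(BJ)/def2-SVP in the gas phase, energies are told in electronic energy and a barrier is measured from the complex of the two partners, save where something else is named. The bond orders are of Wiberg's kind, in the IAO basis.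

Keep your eyes on C3, O5, O1 and H5. In the calculation, at 25% of the stretch of the path in which the bonds change, the electronic energy at B3LYP-D3(BJ)/def2-SVP in the gas phase is 7.6 kcal/mol above the complex of the two partners, with C3-O5 at 2.14 Å (bond order 0.23), O1-H5 at 1.53 Å (0.23), O5-H5 at 1.04 Å (0.65).

Where does the transition state lie? The transition state comes at 33% of the stretch of the path in which the bonds change. Its height comes out as an 8.0 kcal/mol barrier above the complex of the two partners, in electronic energy at B3LYP-D3(BJ)/def2-SVP in the gas phase. Right beside it stands a 7.2 kcal/mol barrier above the complex of the two partners, in electronic energy at ωB97M-V/def2-TZVP//B3LYP-D3(BJ)/def2-SVP in the gas phase.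

How far have the three bonds come there? Early or late is judged here by the bond orders: on average the three forming and breaking bonds have come 26% of their way at the transition state (early under 40%, late over 60%), which makes it early; the place on the way, in per cent of the stretch, is a second measure.

Do O1-H5 and O5-H5 change together or one after the other? Along the path O1-H5 and O5-H5 change together. At the transition state, O1-H5 and O5-H5 are about equally far along at the transition state. The path runs in one stage.

Now read C3-O5, O1-H5 and O5-H5 once more beyond the transition state: at 96% of the stretch of the path in which the bonds change, the electronic energy at B3LYP-D3(BJ)/def2-SVP in the gas phase is 26.0 kcal/mol below the complex of the two partners, with C3-O5 at 1.44 Å (bond order 0.93), O1-H5 at 0.98 Å (0.80), O5-H5 at 1.83 Å (0.07). Mind you, the point at 96% of that stretch is not the path's end: its energy stands 4.1 kcal/mol above the minimum at the product end of the path. Over the whole step, the calculation gives a reaction energy that comes to -30.1 kcal/mol between the minima at the two ends of the path, in electronic energy at B3LYP-D3(BJ)/def2-SVP in the gas phase.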